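`COCC1(COC)C[C:4]([C:6](=[O:2])[O-:1])([N+:7](=[O:9])[O-:3])C1`

The anion is built on a four-membered carbon ring, and one ring carbon carries two methoxymethyl groups. The ring carbon opposite, C4, bears a carboxylate group (carbon C6, oxygens O1 and O2) and a nitro group (nitrogen N7, oxygens O3 and O9). The step as drawn is `COCC1(COC)C[C:4]([C:6](=[O:2])[O-:1])([N+:7](=[O:9])[O-:3])C1>>COCC1(COC)C[C:4](=[N+:7]([O-:9])[O-:3])C1.[C:6](=[O:2])=[O:1]`. The step drawn here, read from left to right, is a loss of carbon dioxide from a nitroacetate anion. On the right side of the drawing, C6 stands apart from the ring with O1 and O2 as carbon dioxide, and the negative charge of the anion now lies on the nitrogen-bearing fragment. C6-C4 breaks and no bond forms. O1-C6 rises to a double bond. C4-N7 rises to a double bond, and N7-O9 drops to a single bond.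

From the structures alone, the forecaster reasoned that the nitro group would take up the electron pair left on C4 and spread the charge over two oxygens. It reasoned that this should stabilise the transition state. A polar continuum should also help the charge as it moves onto the nitronate, though the solvated carboxylate would offset part of that help. The forecaster expected the remote methoxymethyl groups to matter little. For the whole step, the forecaster reasoned that carbon dioxide and the delocalized nitronate would compensate for the lost carbon-carbon bond. It expected a penalty for placing an exocyclic double bond on the four-membered ring. The forecaster expected the electronic energy to go down over the step.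

The question now is how high the saddle point stands. Here the level is ωB97M-V/def2-TZVP//B3LYP-D3(BJ)/ma-def2-SVP (with p functions on hydrogen) in a conductor-like polarizable continuum model of water, energies are told in electronic energy and a barrier is measured from the reactant at its lowest located minimum, save where something else is named; the geometries were optimised in that medium too. The climb to the saddle point comes out as a barrier of 22.1 kcal/mol above the reactant at its lowest located minimum, in electronic energy at ωB97M-V/def2-TZVP//B3LYP-D3(BJ)/ma-def2-SVP (with p functions on hydrogen) in a conductor-like polarizable continuum model of water. The blind forecast of 22.0 kcal/mol for the barrier in electronic energy above the reactant at its lowest located minimum at ωB97M-V/def2-TZVP//B3LYP-D3(BJ)/ma-def2-SVP (with p functions on hydrogen) in a conductor-like polarizable continuum model of water came out 0.1 kcal/mol too low, which counts as a hit.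

The same saddle point carries other numbers when the kind of energy changes. Zero-point energy is the first change, and the calculation then has a barrier of 20.3 kcal/mol above the reactant at its lowest located minimum, in electronic energy with zero-point energy at ωB97M-V/def2-TZVP//B3LYP-D3(BJ)/ma-def2-SVP (with p functions on hydrogen) in a conductor-like polarizable continuum model of water. Enthalpy is the next kind, with a barrier of 20.5 kcal/mol above the reactant at its lowest located minimum, in enthalpy at ωB97M-V/def2-TZVP//B3LYP-D3(BJ)/ma-def2-SVP (with p functions on hydrogen) in a conductor-like polarizable continuum model of water. The free energy of the step shows a barrier of 20.1 kcal/mol above the reactant at its lowest located minimum, in free energy (harmonic, 1 atm) at ωB97M-V/def2-TZVP//B3LYP-D3(BJ)/ma-def2-SVP (with p functions on hydrogen) in a conductor-like polarizable continuum model of water.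

The treatment of low modes after Grimme gives each vibration an entropy between that of a harmonic oscillator and that of a free rotor, closer to the rotor the softer the vibration, while zero-point energy and enthalpy stay harmonic. With this treatment the saddle point stands at a barrier of 20.1 kcal/mol above the reactant at its lowest located minimum, in free energy (low modes after Grimme, 1 atm) at ωB97M-V/def2-TZVP//B3LYP-D3(BJ)/ma-def2-SVP (with p functions on hydrogen) in a conductor-like polarizable continuum model of water.

The standard state is the remaining change. The harmonic treatment then gives a barrier of 20.1 kcal/mol above the reactant at its lowest located minimum, in free energy (harmonic, 1 M) at ωB97M-V/def2-TZVP//B3LYP-D3(BJ)/ma-def2-SVP (with p functions on hydrogen) in a conductor-like polarizable continuum model of water. The treatment of low modes at that standard state gives a barrier of 20.1 kcal/mol above the reactant at its lowest located minimum, in free energy (low modes after Grimme, 1 M) at ωB97M-V/def2-TZVP//B3LYP-D3(BJ)/ma-def2-SVP (with p functions on hydrogen) in a conductor-like polarizable continuum model of water.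

Beyond the saddle point lies the far end of the step. The path closes with a 15.1 kcal/mol reaction energy between the minima at the two ends of the path, in electronic energy at ωB97M-V/def2-TZVP//B3LYP-D3(BJ)/ma-def2-SVP (with p functions on hydrogen) in a conductor-like polarizable continuum model of water. The functional of the geometries reports a 12.4 kcal/mol reaction energy between the minima at the two ends of the path, in electronic energy at B3LYP-D3(BJ)/ma-def2-SVP (with p functions on hydrogen) in a conductor-like polarizable continuum model of water. The fully parted products show a 17.6 kcal/mol reaction energy between the separate, relaxed molecules of the two sides, in electronic energy at ωB97M-V/def2-TZVP//B3LYP-D3(BJ)/ma-def2-SVP (with p functions on hydrogen) in a conductor-like polarizable continuum model of water. The blind forecast of -4.0 kcal/mol for the reaction energy in electronic energy between the separate, relaxed molecules of the two sides at ωB97M-V/def2-TZVP//B3LYP-D3(BJ)/ma-def2-SVP (with p functions on hydrogen) in a conductor-like polarizable continuum model of water came out 21.6 kcal/mol too low.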